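Student: How high is the barrier of this step, when one saddle point can carry several numbers?

Tutor: Start with the drawing: `Br/[CH:2]=[CH:5]/[CH:9]=[CH2:3].O=C1NC(=O)[CH:7]=[CH:6]1>>O=C1NC(=O)[C@@H:7]2[C@H:2](Br)[CH:5]=[CH:9][CH2:3][C@H:6]12`. C2 carries the bromine, C3 is a methylene end, and C5 and C9 stand between them. C6 and C7 lie in a ring that also holds the nitrogen, and each of them is joined to a carbonyl carbon. The bonds C3-C6 and C2-C7 form. C5-C2, C3-C9 and C6-C7 each drop to a single bond, and C9-C5 rises to a double bond.

The step drawn here, read from left to right, is a Diels-Alder reaction.

From the structures one would expect a good electronic match. The forecaster reasoned that the two carbonyl groups would make the ring's alkene strongly electron-poor. It judged the bromine to be a source of only a small penalty, and it expected the barrier to be nudged upward a bit. The forecaster reasoned that two pi bonds turning into two sigma bonds should carry the step strongly downhill. It expected the fused product and the lost conjugation to trim that slightly.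

Now we need a convention: what follows is electronic energy at ωB97M-V/def2-TZVP on geometries from B3LYP-D3(BJ)/def2-SVP in the gas phase, with each barrier counted from the separated molecules, wherever nothing else is named. The saddle point is endo, and its reacting atoms form a ring of six atoms. The calculation finds a barrier of 13.6 kcal/mol above the separated molecules, in electronic energy at ωB97M-V/def2-TZVP//B3LYP-D3(BJ)/def2-SVP in the gas phase. The blind forecast of 16.0 kcal/mol for the barrier in electronic energy above the separated molecules at ωB97M-V/def2-TZVP//B3LYP-D3(BJ)/def2-SVP in the gas phase lies 2.4 kcal/mol over the calculated value.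

Now change the kind of energy. Zero-point energy is the vibrational energy that a molecule keeps even in its lowest state. With that term included, the saddle point stands at a barrier of 15.4 kcal/mol above the separated molecules, in electronic energy with zero-point energy at ωB97M-V/def2-TZVP//B3LYP-D3(BJ)/def2-SVP in the gas phase. Enthalpy comes next, at a barrier of 14.6 kcal/mol above the separated molecules, in enthalpy at ωB97M-V/def2-TZVP//B3LYP-D3(BJ)/def2-SVP in the gas phase. Free energy brings us to a barrier of 28.7 kcal/mol above the separated molecules, in free energy (harmonic, 1 atm) at ωB97M-V/def2-TZVP//B3LYP-D3(BJ)/def2-SVP in the gas phase. A different treatment of the low modes yields a barrier of 29.2 kcal/mol above the separated molecules, in free energy (low modes after Grimme, 1 atm) at ωB97M-V/def2-TZVP//B3LYP-D3(BJ)/def2-SVP in the gas phase. A change of standard state gives a barrier of 26.8 kcal/mol above the separated molecules, in free energy (harmonic, 1 M) at ωB97M-V/def2-TZVP//B3LYP-D3(BJ)/def2-SVP in the gas phase. With both choices made, the figure is a barrier of 27.3 kcal/mol above the separated molecules, in free energy (low modes after Grimme, 1 M) at ωB97M-V/def2-TZVP//B3LYP-D3(BJ)/def2-SVP in the gas phase.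

Now keep the structures and change the method. Level after level on the same structures (the saddle point and the minima on both sides, from B3LYP-D3(BJ)/def2-SVP), the barrier in electronic energy above the separated molecules in the gas phase reads 6.7 kcal/mol at B3LYP-D3(BJ)/def2-SVP, 6.8 kcal/mol at B3LYP-D3(BJ)/6-31G(d), 9.5 kcal/mol at M06-2X/6-31G(d), 11.3 kcal/mol at ωB97X-D/def2-SVP and 13.6 kcal/mol at ωB97M-V/def2-TZVP. Take the shifts singly. First, with B3LYP-D3(BJ)/def2-SVP as the reference, B3LYP-D3(BJ)/6-31G(d)//B3LYP-D3(BJ)/def2-SVP moves the barrier, counted from the separated molecules, by no more than 0.1 kcal/mol, in electronic energy in the gas phase: the two values count as about the same. Next, with B3LYP-D3(BJ)/def2-SVP as the reference, M06-2X/6-31G(d)//B3LYP-D3(BJ)/def2-SVP gives a barrier, counted from the separated molecules, that is 2.8 kcal/mol higher, in electronic energy in the gas phase. Then, with B3LYP-D3(BJ)/def2-SVP as the reference, ωB97X-D/def2-SVP//B3LYP-D3(BJ)/def2-SVP gives a barrier, counted from the separated molecules, that is 4.6 kcal/mol higher, in electronic energy in the gas phase.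

Three further shifts close the survey of the barrier. In the first, the barrier, counted from the separated molecules, moves by 0.5 kcal/mol on the way from the gas phase into a conductor-like polarizable continuum model of toluene, at B3LYP-D3(BJ)/def2-SVP, in electronic energy: the two values count as about the same. In the second, the barrier, counted from the separated molecules, moves by 0.6 kcal/mol on the way from the gas phase into the SMD (solvation model based on density) continuum model of toluene, at B3LYP-D3(BJ)/def2-SVP, in electronic energy: the two values count as about the same. In the third, the barrier, counted from the separated molecules, moves by 0.5 kcal/mol on the way from the gas phase into the SMD (solvation model based on density) continuum model of acetonitrile, at B3LYP-D3(BJ)/def2-SVP, in electronic energy: the two values count as about the same.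

Last, look at where the step leads. The step has a reaction energy of -40.8 kcal/mol between the minima at the two ends of the path, in electronic energy at B3LYP-D3(BJ)/def2-SVP in the gas phase. The path shows a reaction energy of -44.1 kcal/mol between the minima at the two ends of the path, in electronic energy at ωB97M-V/def2-TZVP//B3LYP-D3(BJ)/def2-SVP in the gas phase. The molecules have a reaction energy of -45.9 kcal/mol between the separate, relaxed molecules of the two sides, in electronic energy at ωB97M-V/def2-TZVP//B3LYP-D3(BJ)/def2-SVP in the gas phase. The blind forecast of -36.0 kcal/mol for the reaction energy in electronic energy between the separate, relaxed molecules of the two sides at ωB97M-V/def2-TZVP//B3LYP-D3(BJ)/def2-SVP in the gas phase lies 9.9 kcal/mol over the calculated value.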